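How high is the barrier for turning this amide? I begin with the drawing. `[C:6]([CH2:3][C@H]1C(=C)CC[C@H]2C(C)(CCC[C@@]21C)C)([NH:5][c:2]1ncccn1)=[O:1]`

The moving part is C6-N5. C6 carries O1 and the methylene C3, which links it to a pair of fused carbon rings. N5 carries H5 and C2, and C2 sits between the two nitrogens of a pyrimidine ring. No bond forms or breaks: this is a rotation about the carbon-nitrogen bond of an N-aryl amide. I track O1, H5 and C2 around that axis. The coordinates and energies stem from OrbMol v2, which is a neural network potential.

The forecaster saw the structures, the kind of step and a remark on the starting form, and no number. It reasoned that the very electron-poor ring competed for the nitrogen lone pair and weakened the partial double bond to C6. It thought that at the transition state the lone pair left the carbonyl but stayed conjugated with the ring, which helped the twisted geometry. It judged the start raised, as a flat ring put a ring nitrogen lone pair near O1, and with nitrogen at both ortho positions a ring flip offered no escape. These reasons placed its barrier below that of a simple amide. For the end, it weighed the lost preference for the start form and the crowding beside C3 against the relief at O1 and a weak contact from the methylene hydrogens to a ring nitrogen. It took these to cancel almost fully, leaving the end slightly above the start, and it pictured C6-N5 stretched almost to a single bond at the saddle point.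

Now I turn to the calculation. Values are gas-phase electronic energy, measured from the starting minimum, if nothing else is said. I find a barrier of 8.3 kcal/mol in electronic energy. The path was followed from a single initial conformer. The thermal correction gives a free energy barrier of 9.2 kcal/mol at 298 K and one atmosphere (low modes treated after Grimme). I also note 11.6 kcal/mol in electronic energy for the reverse step. On the barrier in electronic energy the forecaster named 12.5 kcal/mol, which is 4.2 kcal/mol too high.

Next I compare the two ends. The second minimum sits 3.3 kcal/mol below the first in electronic energy. The free energy of the step at 298 K comes to -2.1 kcal/mol. For end minus start in electronic energy the forecast was 1.0 kcal/mol, 4.3 kcal/mol too high.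

I follow the atoms around the axis. In the first minimum C2 stands on the side of O1, and in the second minimum H5 does. The torsion O1-C6-N5-H5 is about 175° in the first minimum, 82° at the saddle point and about 0° in the second minimum. In the first minimum the dihedral angle O1-C6-N5-C2 is about 0°, at the saddle point -58°, in the second minimum about 180°. At the transition state both groups on N5 lean toward O1, one on each face of the carbonyl plane.

Then I read the bonds. C6-N5 runs from 1.39 Å through 1.46 Å at the saddle point to 1.39 Å. The guess for the axis at the transition state, 1.44 Å, ended up 0.02 Å too short. C6-C3 reads 1.50 Å at the saddle, against 1.52 Å in the first minimum and 1.51 Å in the second minimum. In the first minimum C6-O1 is 1.20 Å, at the saddle point 1.20 Å, in the second minimum 1.21 Å.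

Last, I look at the nitrogen itself. The sum of the three bond angles at N5 reads about 350° at the saddle point, against 360° in the first minimum and 360° in the second minimum. Just one of the two paths over the top was followed. I keep the origin of these figures in mind. OrbMol v2 imitates ωB97M-V with def2-TZVPD.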